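Notes to self on the ring closure of `C/[N:3]=[C:5](N)\[C:8](C)=[CH:9]\N`. One bond has to be made: C9-N3 forms. No bond is broken outright. As drawn, C8-C9 drops to a single bond, C5-C8 rises to a double bond, and C5-N3 drops to a single bond. So the two double bonds of the open chain become one double bond in the middle, and the chain ends join up. The product is `C[N:3]1[C:5](N)=[C:8](C)[CH:9]1N`, with the methyl group still on N3, one amino group on C5, the other on C9, and a methyl group on C8. The whole step is `C/[N:3]=[C:5](N)\[C:8](C)=[CH:9]\N>>C[N:3]1[C:5](N)=[C:8](C)[CH:9]1N`.

At the saddle point the reacting atoms N3, C5, C8 and C9 form a ring of four atoms. The geometries were found at B3LYP-D3(BJ)/def2-SVP: the saddle point and the minima on both sides. Every other level is a single point on those same structures.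

Questions to keep in mind. How high is the barrier for closing this ring? How much does the number move when only the level changes? Which way does each change go?

Convention before any energy: unless something else is named, an energy here is an electronic energy at B3LYP-D3(BJ)/def2-SVP in the gas phase, and a barrier is counted from the minimum at the reactant end of the path.

Shifts come ahead of absolute values, each counted from the geometry's own level. Start with the same level minus its dispersion term: in electronic energy in the gas phase, the change from B3LYP-D3(BJ)/def2-SVP to B3LYP/def2-SVP//B3LYP-D3(BJ)/def2-SVP moves the barrier, counted from the minimum at the reactant end of the path, by 0.2 kcal/mol, which counts as about the same. Next level along: in electronic energy in the gas phase, the change from B3LYP-D3(BJ)/def2-SVP to M06-2X/def2-TZVP//B3LYP-D3(BJ)/def2-SVP raises the barrier, counted from the minimum at the reactant end of the path, by 3.9 kcal/mol. Then the remaining one: in electronic energy in the gas phase, the change from B3LYP-D3(BJ)/def2-SVP to ωB97M-V/def2-TZVP//B3LYP-D3(BJ)/def2-SVP raises the barrier, counted from the minimum at the reactant end of the path, by 2.2 kcal/mol.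

Now the barriers themselves, in the same order of levels. The calculation gives the following for the climb to the saddle point: on the geometries optimised at B3LYP-D3(BJ)/def2-SVP, the saddle point's and those of the minima on both sides, the barrier in electronic energy above the minimum at the reactant end of the path in the gas phase comes to 41.0 kcal/mol at B3LYP-D3(BJ)/def2-SVP, 41.1 kcal/mol at B3LYP/def2-SVP, 44.9 kcal/mol at M06-2X/def2-TZVP and 43.2 kcal/mol at ωB97M-V/def2-TZVP.

Reaction energies get their own paragraph. What does the closed ring cost against the open chain? At the geometry's own level the calculation gives a 21.2 kcal/mol reaction energy in electronic energy between the minima at the two ends of the path at B3LYP-D3(BJ)/def2-SVP in the gas phase. Next comes a 20.7 kcal/mol reaction energy in electronic energy between the minima at the two ends of the path at B3LYP/def2-SVP//B3LYP-D3(BJ)/def2-SVP in the gas phase. The third entry from the calculation is a 20.1 kcal/mol reaction energy in electronic energy between the minima at the two ends of the path at M06-2X/def2-TZVP//B3LYP-D3(BJ)/def2-SVP in the gas phase. For the remaining level the calculation gives a 19.2 kcal/mol reaction energy in electronic energy between the minima at the two ends of the path at ωB97M-V/def2-TZVP//B3LYP-D3(BJ)/def2-SVP in the gas phase.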